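Groups on and next to the reacting atoms first, straight off the drawing: `CC(C)C[C:1]1=[C:7](Cl)[CH2:6][C:3](=[O:8])[CH2:5]1>>CC(C)C[C:1]([C:7](Cl)=[CH2:6])=[CH2:5].[C-:3]#[O+:8]`.

As drawn, from left to right, this step is a cheletropic loss of carbon monoxide from a cyclic ketone to a diene.

The reactant is a five-membered ring ketone: C3 carries O8 as its carbonyl oxygen and has a methylene on each side, C5 and C6. The ring's other two atoms, C1 and C7, share a double bond. C1, bonded to C5, carries an isobutyl group; C7, bonded to C6, carries a chlorine. Neither alkene carbon bears a hydrogen. Two bonds break as drawn: C6-C3 and C5-C3, the two ring bonds at C3. C3 leaves with O8 as carbon monoxide, drawn with a triple bond, a negative formal charge on C3 and a positive one on O8. C7-C1 drops to a single bond. C6-C7 rises to a double bond, and C1-C5 rises to a double bond. C5 and C6 are now the two methylene ends of an open-chain diene, with C1 and C7 as its inner carbons.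

Every barrier is taken from the reactant at its lowest located minimum; a solvent model enters by single points alone, on the geometries optimised in the gas phase; the barriers told here are electronic energies, all at B3LYP-D3(BJ)/def2-SVP. In the gas phase this step's barrier is 55.6 kcal/mol; in a conductor-like polarizable continuum model of acetonitrile it is 57.8 kcal/mol: the change of medium shifts the barrier by +2.2 kcal/mol. With 453 steps of this class counted, the median of the shifts is +1.9 kcal/mol, and +1.0 kcal/mol to +2.4 kcal/mol is the span of eight in ten; this step, itself counted, lies within that span. With a further step of the class in view, add 1.9 kcal/mol to the value in the gas phase, and the result estimates that step's barrier in the conductor-like model of acetonitrile, plus or minus 0.9 kcal/mol (so far does the span reach from its median); the margin speaks of the shift alone and leaves open whether the continuum model is right. With this step's own numbers the rule reads 55.6 kcal/mol plus 1.9 kcal/mol, or 57.5 kcal/mol, beside 57.8 kcal/mol computed in the conductor-like model of acetonitrile, and that leaves 0.3 kcal/mol, inside the margin; with nothing added the gap would be 2.2 kcal/mol.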